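In the reaction `COc1ccccc1[S@:1](=O)[O:3][CH2:2][C:8]#[CH:9]>>COc1ccccc1[S@@:1](=O)([CH:9]=[C:8]=[CH2:2])=[O:3]`, sulfur S1 carries a doubly bonded oxygen, the singly bonded oxygen O3 and a benzene ring whose methoxy group stands on the carbon next to the one bound to S1; O3 is bonded to the methylene carbon C2, C2 is bonded to the alkyne carbon C8, and the alkyne end C9 bears one hydrogen. As drawn, from left to right, this step is a [2,3] rearrangement of a propargyl sulfinate to an allenyl sulfone. The new bond C9-S1 forms between the alkyne end and sulfur, and the C2-O3 bond breaks, which detaches the methylene carbon from oxygen. O3-S1 rises to a double bond, and S1 in the sulfone carries two doubly bonded oxygens, the benzene ring and C9. C9-C8 drops from a triple to a double bond, and C8-C2 rises to a double bond. C8 is then the central carbon of the allene, with C9 bearing its one hydrogen and the sulfonyl group, and C2 a terminal methylene end. All barriers rest on electronic energies from B3LYP-D3(BJ)/def2-SVP; the geometries are those optimised in the gas phase, and a solvent model enters by single-point energies on them; barriers are heights above the reactant at its lowest located minimum. The barrier of this step is 31.8 kcal/mol in the gas phase, 31.1 kcal/mol in a conductor-like polarizable continuum model of toluene, a shift of -0.7 kcal/mol with the change of medium. With 79 steps of this class counted, the median shift of the barrier is -1.0 kcal/mol; eight of ten lie between -1.6 kcal/mol and -0.7 kcal/mol; this step, itself counted, lies at the upper edge of that span. For a further step that belongs to this class, the class's rule gives that step's barrier in the conductor-like model of toluene as the one in the gas phase less 1.0 kcal/mol; the margin that goes with the estimate is 0.6 kcal/mol, the farthest that the span runs from its median; that margin is on the change of medium alone; more than half of the median shift is margin here (0.6 kcal/mol of 1.0 kcal/mol): the direction carries to a further step, the size much less so. For the step at hand, 31.8 kcal/mol less 1.0 kcal/mol gives 30.8 kcal/mol; computed in the conductor-like model of toluene, the barrier is 31.1 kcal/mol, so that 0.3 kcal/mol lies between the two, inside the margin; without the 1.0 kcal/mol of the rule the gap is 0.7 kcal/mol.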